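`COC(=O)C[N+:5](=[CH2:7])[O-:4].Clc1ccc([C:3]#[CH:9])cc1`

What does each level of theory do to the barrier of this step, and to its reaction energy, when the structures are optimised at one level and the energies are taken at several?

The ring in which the bonds change consists, at the saddle point, of the five reacting atoms O4, N5, C7, C9 and C3, in the reaction `COC(=O)C[N+:5](=[CH2:7])[O-:4].Clc1ccc([C:3]#[CH:9])cc1>>COC(=O)C[N:5]1[CH2:7][CH:9]=[C:3](c2ccc(Cl)cc2)[O:4]1`. The step drawn here, read from left to right, is a 1,3-dipolar cycloaddition of a nitrone to an alkyne. On the left, N5 carries a positive charge and a double bond to C7, the methylene end, while O4 carries a negative charge; the ester side chain hangs on N5. In the second molecule C9 and C3 share a triple bond, C3 bears the chlorophenyl ring, and C9 bears a hydrogen. On the right, C7 is joined to C9 and O4 is joined to C3, so two new bonds form, C7-C9 and O4-C3, and the ring is closed. C7-N5 drops to a single bond, and C9-C3 is drawn as a double bond.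

The saddle point and the minima on both sides were optimised at B3LYP-D3(BJ)/def2-SVP for the gas phase, and every other level is a single point on those geometries. Two questions are open. What does going to each other level do to the barrier? And how high is the barrier at each level?

Unless something else is named, barriers are counted from the separated molecules and given in electronic energy, in the gas phase, at B3LYP-D3(BJ)/def2-SVP. The shifts come before the barriers. The opening level of the series keeps the basis set of the geometry's own level and changes its functional: set against B3LYP-D3(BJ)/def2-SVP, PBE0-D3(BJ)/def2-SVP//B3LYP-D3(BJ)/def2-SVP moves the barrier, counted from the separated molecules, by 0.6 kcal/mol: the two values count as about the same; both barriers are in electronic energy in the gas phase. Three levels with one further functional stand next, one basis set after another. On the basis set already in use, set against B3LYP-D3(BJ)/def2-SVP, ωB97X-D/def2-SVP//B3LYP-D3(BJ)/def2-SVP raises the barrier, counted from the separated molecules, by 3.4 kcal/mol; both barriers are in electronic energy in the gas phase. With the second basis set of this group, set against B3LYP-D3(BJ)/def2-SVP, ωB97X-D/6-311+G(d,p)//B3LYP-D3(BJ)/def2-SVP raises the barrier, counted from the separated molecules, by 6.5 kcal/mol; both barriers are in electronic energy in the gas phase. With the third, set against B3LYP-D3(BJ)/def2-SVP, ωB97X-D/def2-TZVP//B3LYP-D3(BJ)/def2-SVP raises the barrier, counted from the separated molecules, by 8.4 kcal/mol; both barriers are in electronic energy in the gas phase. One level remains, a new functional on the basis set just reached: set against B3LYP-D3(BJ)/def2-SVP, M06-2X/def2-TZVP//B3LYP-D3(BJ)/def2-SVP raises the barrier, counted from the separated molecules, by 7.3 kcal/mol; both barriers are in electronic energy in the gas phase.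

Now the barriers themselves, in the same order of levels. The series starts from a barrier that comes to 2.9 kcal/mol above the separated molecules, in electronic energy at B3LYP-D3(BJ)/def2-SVP in the gas phase. Next the calculation has a barrier that comes to 2.3 kcal/mol above the separated molecules, in electronic energy at PBE0-D3(BJ)/def2-SVP//B3LYP-D3(BJ)/def2-SVP in the gas phase. Then comes a barrier that comes to 6.3 kcal/mol above the separated molecules, in electronic energy at ωB97X-D/def2-SVP//B3LYP-D3(BJ)/def2-SVP in the gas phase. The third functional group of values opens with a barrier that comes to 9.4 kcal/mol above the separated molecules, in electronic energy at ωB97X-D/6-311+G(d,p)//B3LYP-D3(BJ)/def2-SVP in the gas phase. Beside it stands a barrier that comes to 11.3 kcal/mol above the separated molecules, in electronic energy at ωB97X-D/def2-TZVP//B3LYP-D3(BJ)/def2-SVP in the gas phase. The series closes with a barrier that comes to 10.2 kcal/mol above the separated molecules, in electronic energy at M06-2X/def2-TZVP//B3LYP-D3(BJ)/def2-SVP in the gas phase.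

How do the two sides of the reaction stand at these levels? For the step as drawn, the computed starting value is a reaction energy of -56.3 kcal/mol between the separate, relaxed molecules of the two sides, in electronic energy at B3LYP-D3(BJ)/def2-SVP in the gas phase. The next level gives a reaction energy of -63.7 kcal/mol between the separate, relaxed molecules of the two sides, in electronic energy at PBE0-D3(BJ)/def2-SVP//B3LYP-D3(BJ)/def2-SVP in the gas phase. Then comes a reaction energy of -61.2 kcal/mol between the separate, relaxed molecules of the two sides, in electronic energy at ωB97X-D/def2-SVP//B3LYP-D3(BJ)/def2-SVP in the gas phase. After it stands a reaction energy of -54.0 kcal/mol between the separate, relaxed molecules of the two sides, in electronic energy at ωB97X-D/6-311+G(d,p)//B3LYP-D3(BJ)/def2-SVP in the gas phase. The following entry is a reaction energy of -53.1 kcal/mol between the separate, relaxed molecules of the two sides, in electronic energy at ωB97X-D/def2-TZVP//B3LYP-D3(BJ)/def2-SVP in the gas phase. The series ends with a reaction energy of -53.7 kcal/mol between the separate, relaxed molecules of the two sides, in electronic energy at M06-2X/def2-TZVP//B3LYP-D3(BJ)/def2-SVP in the gas phase.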